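Question: how high is the barrier of the step `CO[c:2]1o[cH:8][cH:1][cH:4]1.C/[N:6]=[CH:9]/c1ccncc1>>CO[C@:2]12O[C@H:8]([CH:1]=[CH:4]1)[N:6](C)[C@H:9]2c1ccncc1`, and what does that number read at each level of theory on one set of structures?

Two bonds form, C2-C9 and C8-N6, and none breaks. C9-N6 drops to a single bond. In the five-membered ring of `CO[c:2]1[cH:4][cH:1][cH:8]o1`, C2-C4 and C1-C8 each drop to a single bond, and C4-C1 rises to a double bond. The ring oxygen stays bonded to C2 and C8, so it ends as a bridge between the two carbons that take up the new bonds. The methoxy group stays on C2, the pyridine ring on C9 and the methyl group on N6.

The step drawn here, read from left to right, is a hetero-Diels-Alder reaction of a diene with a heterodienophile.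

The saddle point and the minima on both sides were optimised at B3LYP-D3(BJ)/def2-SVP in the gas phase. At the saddle point the reacting atoms form a ring of six atoms, and the shape is exo. Every other level is a single point on those same structures. How high does the saddle point stand, how do the two sides of the reaction compare, and how far does each single point stand from the geometry's own level?

What follows is electronic energy at B3LYP-D3(BJ)/def2-SVP in the gas phase, with each barrier counted from the separated molecules, wherever nothing else is named. For this step the calculation finds a barrier that comes to 19.9 kcal/mol in electronic energy above the separated molecules at B3LYP-D3(BJ)/def2-SVP in the gas phase. Beside this barrier stands a -0.9 kcal/mol reaction energy in electronic energy between the separate, relaxed molecules of the two sides at B3LYP-D3(BJ)/def2-SVP in the gas phase.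

Now the single points, one functional after another. The first stays in the same family of names and yields a barrier that comes to 32.7 kcal/mol in electronic energy above the separated molecules at B3LYP/6-31G(d)//B3LYP-D3(BJ)/def2-SVP in the gas phase. With it comes a 9.2 kcal/mol reaction energy in electronic energy between the separate, relaxed molecules of the two sides at B3LYP/6-31G(d)//B3LYP-D3(BJ)/def2-SVP in the gas phase. As for the shift, going from B3LYP-D3(BJ)/def2-SVP to B3LYP/6-31G(d)//B3LYP-D3(BJ)/def2-SVP, in electronic energy in the gas phase, raises the barrier, counted from the separated molecules, by 12.8 kcal/mol.

The next two levels share one functional and differ in basis set. The first of the pair yields a barrier that comes to 22.5 kcal/mol in electronic energy above the separated molecules at M06-2X/6-311+G(d,p)//B3LYP-D3(BJ)/def2-SVP in the gas phase, and its partner on the energy of the two sides is a -4.1 kcal/mol reaction energy in electronic energy between the separate, relaxed molecules of the two sides at M06-2X/6-311+G(d,p)//B3LYP-D3(BJ)/def2-SVP in the gas phase. Its shift is plain: going from B3LYP-D3(BJ)/def2-SVP to M06-2X/6-311+G(d,p)//B3LYP-D3(BJ)/def2-SVP, in electronic energy in the gas phase, raises the barrier, counted from the separated molecules, by 2.6 kcal/mol. The second of the pair yields a barrier that comes to 25.4 kcal/mol in electronic energy above the separated molecules at M06-2X/def2-TZVP//B3LYP-D3(BJ)/def2-SVP in the gas phase, and with it stands a -1.0 kcal/mol reaction energy in electronic energy between the separate, relaxed molecules of the two sides at M06-2X/def2-TZVP//B3LYP-D3(BJ)/def2-SVP in the gas phase. On the same count, going from B3LYP-D3(BJ)/def2-SVP to M06-2X/def2-TZVP//B3LYP-D3(BJ)/def2-SVP, in electronic energy in the gas phase, raises the barrier, counted from the separated molecules, by 5.5 kcal/mol.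

The following level keeps that last basis set and takes another functional. For the step it yields a barrier that comes to 20.7 kcal/mol in electronic energy above the separated molecules at PBE0-D3(BJ)/def2-TZVP//B3LYP-D3(BJ)/def2-SVP in the gas phase, together with a -4.4 kcal/mol reaction energy in electronic energy between the separate, relaxed molecules of the two sides at PBE0-D3(BJ)/def2-TZVP//B3LYP-D3(BJ)/def2-SVP in the gas phase. Its shift comes next: going from B3LYP-D3(BJ)/def2-SVP to PBE0-D3(BJ)/def2-TZVP//B3LYP-D3(BJ)/def2-SVP, in electronic energy in the gas phase, moves the barrier, counted from the separated molecules, by 0.8 kcal/mol: the two values count as about the same.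

One level remains, and it has its basis set in common with the geometry's own level. Here the step has a barrier that comes to 23.0 kcal/mol in electronic energy above the separated molecules at ωB97X-D/def2-SVP//B3LYP-D3(BJ)/def2-SVP in the gas phase, and the two sides stand at a -6.9 kcal/mol reaction energy in electronic energy between the separate, relaxed molecules of the two sides at ωB97X-D/def2-SVP//B3LYP-D3(BJ)/def2-SVP in the gas phase. The final shift closes the series: going from B3LYP-D3(BJ)/def2-SVP to ωB97X-D/def2-SVP//B3LYP-D3(BJ)/def2-SVP, in electronic energy in the gas phase, raises the barrier, counted from the separated molecules, by 3.1 kcal/mol.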